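In `C/[CH:9]=[CH:2]/[CH:5]=[CH2:6].O=C[CH:8]=[CH2:4]>>C[C@@H:9]1[CH:2]=[CH:5][CH2:6][C@H:8](C=O)[CH2:4]1`, what must happen to make the bonds C6-C8 and C9-C4, and what barrier does the calculation give for the step?

The step drawn here, read from left to right, is a Diels-Alder reaction.

C6-C8 and C9-C4 are the two bonds that form, and no bond breaks outright. The other four bonds change their order: C2-C9 drops to a single bond, C6-C5 drops to a single bond, C8-C4 drops to a single bond, and C5-C2 rises to a double bond.

The diene is a chain of five carbon atoms. Its reacting part runs C9, C2, C5, C6: C9 and C2 are joined by a double bond drawn trans, C2 and C5 by a single bond, and C5 and C6 by another double bond. C6 is a methylene end with two hydrogens, C9 carries one hydrogen and the methyl group, and C2 and C5 each carry one hydrogen. The dienophile is acrolein, with three carbon atoms. C8 and C4 are joined by its double bond; C4 is a methylene end, and C8 carries one hydrogen and the formyl group.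

The partners join end to end: the methylene end C6 of the diene meets C8, the carbon with the formyl group, and C9, the carbon with the methyl group, meets the methylene end C4. At the saddle point the reacting atoms form a ring of six atoms, and the transition state is endo, with the diene s-cis.

The product is a cyclohexene, a six-membered carbon ring whose one double bond joins C2 and C5. C9 bears the methyl group and C8 the formyl group, each with one hydrogen and a drawn configuration, and C4 stands between them.

Both barriers are electronic energies in the gas phase, counted from the separated molecules, on geometries from B3LYP-D3(BJ)/def2-SVP. This step's barrier reads 15.8 kcal/mol at M06-2X/def2-TZVP and 17.0 kcal/mol at ωB97M-V/def2-TZVP, a move by +1.2 kcal/mol. The class's own record, 3,831 steps computed alike: a median move of +0.7 kcal/mol, eight of ten from -0.2 kcal/mol to +1.2 kcal/mol: this step lies at the upper edge of that span. What to allow for on a next step of this class computed alike: 0.9 kcal/mol around the barrier at M06-2X/def2-TZVP with the class's median added, as in eight of ten or more of these steps. Held against this step: the sum, 16.5 kcal/mol, lies 0.5 kcal/mol from the barrier at ωB97M-V/def2-TZVP, 17.0 kcal/mol: inside the allowance.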